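`[CH3:1][OH:3].CCC/[N:6]=[CH:8]/c1ccccc1>>[CH2:1]=[O:3].CCC[NH:6][CH2:8]c1ccccc1`

`[CH3:1][OH:3].c1ccc(/[CH:8]=[N:6]/c2ncco2)cc1>>[CH2:1]=[O:3].c1ccc([CH2:8][NH:6]c2ncco2)cc1`

The two reactions shown share their class: either one, taken from left to right as drawn, is an uncatalysed transfer of two hydrogens from an alcohol to an imine.

One change between the two structures: the group on N6 is a propyl chain in the propyl member and an oxazol-2-yl ring in the oxazol-2-yl member. Left-hand side of each reaction: methanol plus an imine, with N6 double-bonded to C8 and a phenyl ring on C8. Right-hand side of each: formaldehyde plus a secondary amine. The bond changes are identical in both members, so I note them once. Two bonds form, H1-C8 and H3-N6. Two bonds break, H1-C1 and O3-H3, both in methanol. Worth writing down too: C1-O3 rises to a double bond, the carbonyl of formaldehyde, and C8-N6 drops to a single bond. Each hydrogen changes partner: H1 is on C1 on the left and on C8 on the right, H3 is on O3 on the left and on N6 on the right.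

Now the group itself. It sits directly on N6, an atom whose bonds change, on both sides of the reaction: on the imine nitrogen at the left, on the amine nitrogen at the right. The propyl chain is attached through its end methylene carbon. The five-membered oxazole ring is attached through the ring carbon lying between its ring oxygen and ring nitrogen. The remaining atoms of the chain or the ring lie further off.

What is compared throughout is the reaction energy at B3LYP-D3(BJ)/def2-SVP in the gas phase; a reaction energy is, for both members, the difference between the separate, relaxed molecules of the two sides, left-hand side subtracted from right-hand side; neither kind of energy has structures of its own: structures and harmonic frequencies are those of B3LYP-D3(BJ)/def2-SVP; lower means more negative or less positive, and a lower member is named only where the two differ by more than 1.0 kcal/mol; the conditions behind a free energy are an ideal gas at 1 atm for each molecule, and 298.15 K.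

In electronic energy, 3.5 kcal/mol is computed as the reaction energy of the propyl member, -0.5 kcal/mol as that of the oxazol-2-yl member: a difference of 4.0 kcal/mol, and the oxazol-2-yl member lies lower.

For the reaction energy in free energy the calculation returns 3.5 kcal/mol for the propyl member and -0.4 kcal/mol for the oxazol-2-yl member: a difference of 3.9 kcal/mol, and the oxazol-2-yl member lies lower.

Subtracting the propyl member's reaction energy from the oxazol-2-yl member's gives the energy of a formal exchange: the oxazol-2-yl member's reaction forwards, the propyl member's backwards.

On going from electronic energy to free energy the reaction energy of the propyl member shifts by 0.0 kcal/mol, the one of the oxazol-2-yl member by +0.1 kcal/mol; that takes the difference from -4.0 kcal/mol to -3.9 kcal/mol: a change of 0.1 kcal/mol.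

In this class, where 133 pairs of 123 reactions are counted, a reaction energy shifts by 0.5 kcal/mol in the median, a difference by 0.3 kcal/mol (sizes only); eight in ten differences change by 0.8 kcal/mol at most; ranking is possible in electronic energy for 91 pairs: in free energy the ranking comes out the same in 87, opposite in none, too close to call in 4; this pair was itself counted.

Given a further pair from this class, the difference in electronic energy serves as the estimate in free energy, to within 0.8 kcal/mol eight times out of ten; of the 91 ranked pairs the ranking survives in 87; one reaction energy alone shifts by 0.5 kcal/mol in the median, more than the 0.3 kcal/mol of a difference but short of double; whether the harmonic treatment is right in itself, these counts do not say.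

Carried over unchanged, this pair's difference would be off by 0.1 kcal/mol, within the 0.8 kcal/mol allowed; and the oxazol-2-yl member keeps the lower reaction energy from electronic energy to free energy.

How often such an estimate holds was counted on some computed cases of the class; for further cases it may hold less often.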